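`C[C:8]#[CH:6].Clc1ccccc1[S:9][OH:4]`

The alkyne carries a methyl group on C8 and a single hydrogen on its terminal carbon, C6. In the sulfenic acid, S9 bears a phenyl ring with a chlorine atom ortho to the sulfur, and it also bears the hydroxyl oxygen O4, which holds H4. The reaction as drawn is `C[C:8]#[CH:6].Clc1ccccc1[S:9][OH:4]>>C/[CH:8]=[CH:6]/[S@:9](c1ccccc1Cl)=[O:4]`. The step drawn here, read from left to right, is a syn addition of a sulfenic acid to an alkyne over five centres, giving the vinyl sulfoxide. Two bonds form and one breaks. The O4-H4 bond breaks, and H4 is bound to the internal alkyne carbon in the new C8-H4 bond. The new C6-S9 bond joins the sulfur to the terminal alkyne carbon. The C8-C6 bond is drawn triple in the alkyne and double in the product, where C8 bears the methyl group and the former H4, and C6 bears its hydrogen and S9. The methyl group and the sulfur are drawn on opposite sides of this double bond. S9 now bears the chlorinated ring, C6 and O4; its bond to oxygen is drawn double, and the sulfur is drawn as a stereocentre of one configuration. Gas phase, electronic energies, barriers from the separated molecules; the geometries come from B3LYP-D3(BJ)/def2-SVP. The barrier of this step: 10.9 kcal/mol at B3LYP-D3(BJ)/def2-SVP; 16.7 kcal/mol at ωB97M-V/def2-TZVP; the move, +5.8 kcal/mol. The median move among 338 steps of its class computed alike is +6.1 kcal/mol; the middle eight tenths reach from +5.4 kcal/mol to +6.8 kcal/mol: this step lies inside that span. The barrier at ωB97M-V/def2-TZVP of a next step computed alike is estimated by its barrier at B3LYP-D3(BJ)/def2-SVP with the class's median added, give or take 0.7 kcal/mol: it held in eight of ten or more of these steps. For this step the sum of 10.9 kcal/mol and the median is 17.0 kcal/mol; the barrier at ωB97M-V/def2-TZVP is 16.7 kcal/mol, 0.3 kcal/mol away, within the allowance; without the median the distance is 5.8 kcal/mol. This step belongs to the 338 steps counted.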